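The forecaster thought first of a shift of the allenyl group from one carbon to its neighbour. The drawn structures set the frame. In the reactant `[H]/[O+:6]=[C-:8]\[C:1](C)(N)[CH:4]=C=C`, C8 bears only the oxygen O6 and the carbon C1, and it is written with a formal negative charge next to a formally positive O6. C1 carries a methyl group, an amino group and C4, which is the inner end of the allenyl group. In the product `C=C=[CH:4]/[C:8]([OH:6])=[C:1](\C)N`, C4 is attached to C8. The bond C8-C4 forms and the bond C1-C4 breaks. As drawn, C8-O6 drops to a single bond and C8-C1 rises to a double bond.

The forecaster reasoned that the oxygen lone pair would feed the empty orbital on C8 and would make this carbon a weaker seeker of electrons. On this ground the forecaster expected the oxygen to add to the cost of the migration. The forecaster argued that the allenyl group could bridge C1 and C8 with its pi system, and that this should ease the shift. It reasoned that positive character would build at C1 as the bond to C4 loosened, and that the nitrogen lone pair would steady it. Weighing these effects, the forecaster expected a barrier that the two helping groups would keep down. The forecaster judged the closed-shell product to be the more stable species and expected the step to release energy. From this the forecaster inferred that the transition state should be early. The forecaster pictured C4 moved only part of the way toward C8, and it thought that the breaking bond would be stretched yet still largely intact. The forming contact was expected to be long, longer than the breaking bond.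

The geometry comes before the energies. At the saddle point C1, C4 and C8 form a three-membered ring, while the changing bond C8-O6 lies outside it. For the new bond, the optimised structure has a C8-C4 distance of 1.64 Å at the transition state, on the way to a C8-C4 distance of 1.45 Å at the product end of the path. The blind forecast of 2.05 Å for C8-C4 at the transition state is 0.41 Å longer than the calculated value. The bond that is given up starts from a C1-C4 distance of 1.52 Å at the reactant end of the path, and the calculation finds a C1-C4 distance of 1.72 Å at the transition state. As to this second length, the forecast of 1.80 Å for C1-C4 is 0.08 Å longer than the calculated value and counts as a hit.

How far each bond has come is a matter of bond orders, and the bond orders are of Wiberg's kind, in the IAO basis and the charges are IAO charges, at B3LYP-D3(BJ)/def2-SVP. The migrating carbon is tied to both neighbours, as seen in C8-C4 with a bond order of 0.68 at the transition state and C1-C4 with a bond order of 0.60. Along the path, C8-C4 has covered 61% of the way to its product bond order, whereas C1-C4 has covered 38% of the way to its product bond order. In the computed bond orders on average the two forming and breaking bonds stand at 49% of their change in bond order. On the place of the saddle point along the path: the blind forecast that the transition state would be early does not hold: the saddle point is central.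

The height of the saddle point remains. For the energies, the level is ωB97M-V/def2-TZVP//B3LYP-D3(BJ)/def2-SVP in the gas phase and the energies are given in electronic energy, unless something else is named; a barrier is counted from the minimum at the reactant end of the path. The step ends with a reaction energy of -43.9 kcal/mol in electronic energy between the minima at the two ends of the path at ωB97M-V/def2-TZVP//B3LYP-D3(BJ)/def2-SVP in the gas phase. The climb to the three-membered ring comes out as a barrier of 26.5 kcal/mol in electronic energy above the minimum at the reactant end of the path at ωB97M-V/def2-TZVP//B3LYP-D3(BJ)/def2-SVP in the gas phase. The blind forecast of 12.0 kcal/mol for the barrier in electronic energy above the minimum at the reactant end of the path at ωB97M-V/def2-TZVP//B3LYP-D3(BJ)/def2-SVP in the gas phase lies 14.5 kcal/mol under the calculated value.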